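`Br[C:3]([CH:7]=[CH2:8])=[CH2:5].C/[N:2]=[CH:4]/c1cccc(F)c1`

Note to self: read the groups before anything else. Bromine sits on C3, an inner carbon of the diene, bonded directly to both C5 and C7; the two chain ends are C5 and C8. On the imine, N2 carries a methyl group and C4 carries an aryl ring with one fluorine on it. The whole step as drawn: `Br[C:3]([CH:7]=[CH2:8])=[CH2:5].C/[N:2]=[CH:4]/c1cccc(F)c1>>C[N:2]1[CH2:5][C:3](Br)=[CH:7][CH2:8][C@H:4]1c1cccc(F)c1`. Two bonds form, C8-C4 and C5-N2, and the product has a six-membered ring. C4-N2 drops to a single bond, C3-C5 and C8-C7 drop to single bonds, and C7-C3 rises to a double bond.

The step drawn here, read from left to right, is a hetero-Diels-Alder reaction of a diene with a heterodienophile.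

The forecaster thought the imine would be a weak partner, with just a methyl group on N2. It reasoned that the aryl ring on C4 would polarize the imine only modestly, even with its fluorine. The forecaster reasoned that bromine would do little for the orbital gap and would make the diene somewhat less willing to react. The forecaster reasoned that turning two pi bonds into two sigma bonds should release plenty of energy. It thought that the strong carbon-nitrogen pi bond and the aryl ring's lost conjugation should trim that gain.

Now the energies: energies are given in electronic energy at ωB97M-V/def2-TZVP//B3LYP-D3(BJ)/def2-SVP in the gas phase and a barrier is counted from the separated molecules, unless something else is named. The transition state is exo, and its reacting atoms form a ring of six atoms. The calculation lands on a barrier of 21.7 kcal/mol above the separated molecules, in electronic energy at ωB97M-V/def2-TZVP//B3LYP-D3(BJ)/def2-SVP in the gas phase. The blind forecast of 28.0 kcal/mol for the barrier in electronic energy above the separated molecules at ωB97M-V/def2-TZVP//B3LYP-D3(BJ)/def2-SVP in the gas phase came out 6.3 kcal/mol too high.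

Next, the same saddle point in other kinds of energy. Zero-point energy brings a barrier of 23.5 kcal/mol above the separated molecules, in electronic energy with zero-point energy at ωB97M-V/def2-TZVP//B3LYP-D3(BJ)/def2-SVP in the gas phase. The enthalpy of activation is the enthalpy of the saddle point minus the enthalpy of the starting molecules. Here that comes to a barrier of 23.0 kcal/mol above the separated molecules, in enthalpy at ωB97M-V/def2-TZVP//B3LYP-D3(BJ)/def2-SVP in the gas phase. Free energy with the low modes treated gives a barrier of 38.0 kcal/mol above the separated molecules, in free energy (low modes after Grimme, 1 atm) at ωB97M-V/def2-TZVP//B3LYP-D3(BJ)/def2-SVP in the gas phase. The other standard state gives a barrier of 36.1 kcal/mol above the separated molecules, in free energy (low modes after Grimme, 1 M) at ωB97M-V/def2-TZVP//B3LYP-D3(BJ)/def2-SVP in the gas phase.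

Now the method. Keeping the structures of the saddle point and of the minima on both sides as B3LYP-D3(BJ)/def2-SVP gave them, the barrier in electronic energy above the separated molecules in the gas phase is 14.2 kcal/mol at B3LYP-D3(BJ)/def2-SVP, 18.3 kcal/mol at B3LYP-D3(BJ)/def2-TZVP, 12.3 kcal/mol at PBE0-D3(BJ)/def2-SVP, 15.4 kcal/mol at PBE0-D3(BJ)/def2-TZVP and 21.7 kcal/mol at ωB97M-V/def2-TZVP.

Solvent comes at the end of the list. For acetonitrile, at B3LYP-D3(BJ)/def2-SVP, in electronic energy, a conductor-like polarizable continuum model of acetonitrile in place of the gas phase raises the barrier, counted from the separated molecules, by 1.4 kcal/mol. For toluene, at B3LYP-D3(BJ)/def2-SVP, in electronic energy, a conductor-like polarizable continuum model of toluene in place of the gas phase moves the barrier, counted from the separated molecules, by 0.8 kcal/mol: the two values count as about the same.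

Where does the step lead? The path ends with a reaction energy of -25.1 kcal/mol between the minima at the two ends of the path, in electronic energy at ωB97M-V/def2-TZVP//B3LYP-D3(BJ)/def2-SVP in the gas phase. The other count gives a reaction energy of -33.3 kcal/mol between the separate, relaxed molecules of the two sides, in electronic energy at ωB97M-V/def2-TZVP//B3LYP-D3(BJ)/def2-SVP in the gas phase. The blind forecast of -29.0 kcal/mol for the reaction energy in electronic energy between the separate, relaxed molecules of the two sides at ωB97M-V/def2-TZVP//B3LYP-D3(BJ)/def2-SVP in the gas phase came out 4.3 kcal/mol too high.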